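In the ketene `N#CC[C:4](CC#N)=[C:6]=O`, two cyanomethyl groups sit on C4, and C6, the central carbon of the cumulated double bonds, carries the oxygen. In the alkyne `C[C:7]#[CH:9]`, a methyl group sits on C7 and a hydrogen on C9, the two ends of the triple bond. The product `C[C:7]1=[CH:9][C:4](CC#N)(CC#N)[C:6]1=O` is one molecule holding all the atoms of both. The step drawn here, read from left to right, is a [2+2] cycloaddition of a ketene with an alkyne to a cyclobutenone.

Two bonds form, and each joins an atom of the ketene to an atom of the alkyne. C4-C9 is one new bond: it links the carbon bearing the two cyanomethyl groups to the alkyne carbon bearing the hydrogen. C6-C7 is the other new bond: it links the carbon bearing the oxygen to the alkyne carbon bearing the methyl group. These two new bonds close a four-membered ring of C4, C6, C7 and C9. No drawn bond breaks. C4-C6 drops to a single bond, and C6 becomes the ketone carbon of the ring. C7-C9 drops to a double bond. C4 is a quaternary carbon in the product.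

Both reaction energies are taken between the separate, relaxed molecules of the two sides, the reactant side's energy being taken off the product side's; the geometries, the harmonic frequencies and the energies all come from one level, B3LYP-D3(BJ)/def2-SVP in the gas phase; in this class two molecules become one. This step's reaction energy is -48.0 kcal/mol in electronic energy and -44.3 kcal/mol with zero-point energy: a correction of +3.7 kcal/mol. Every vibration keeps some energy even at absolute zero, its zero-point energy; two molecules end as one, so free motion has turned into further vibrations, and the product side holds more zero-point energy. Over all 22,029 computed steps in which two molecules become one, whatever their class, none larger than 28 non-hydrogen atoms, the corrections centre on a median of +4.5 kcal/mol, with four in five between +3.4 kcal/mol and +5.6 kcal/mol; without a class to go by, the estimate is the electronic reaction energy plus 4.5 kcal/mol, give or take 1.1 kcal/mol. That count is mostly of cycloadditions, though, and a whole class of any kind can lie outside its margin. +4.0 kcal/mol is the median correction of 76 counted steps of this one class; four in five of them lie from +3.5 kcal/mol to +5.2 kcal/mol; the step told here stands inside that range. The class's rule gives a further step's reaction energy with zero-point energy as its electronic reaction energy plus 4.0 kcal/mol, give or take 1.2 kcal/mol, as far as that range reaches from the median; the two margins come from how far the corrections scatter; the error of the level itself is in neither. Here the rule by the count of molecules yields -43.5 kcal/mol and the calculation -44.3 kcal/mol: a gap of 0.8 kcal/mol, inside that rule's margin of 1.1 kcal/mol. The class's rule yields -48.0 kcal/mol plus 4.0 kcal/mol, that is -44.0 kcal/mol, and leaves 0.3 kcal/mol to the computed -44.3 kcal/mol: inside the class's margin of 1.2 kcal/mol; here the class's rule comes nearer.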